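In the step drawn as `c1ccc([C@H:4]([F:9])[CH2:7][SiH3:5])nc1>>[F:9][SiH3:5].c1ccc([CH:4]=[CH2:7])nc1`, C4 bears the fluorine atom F9 and a pyridine ring, bound through the ring carbon next to the nitrogen, while the neighbouring carbon C7 bears a silyl group with its silicon atom Si5. The step drawn here, read from left to right, is a four-centre beta-elimination of a 2-substituted ethylsilane. The left-hand side is one neutral molecule, a pyridine with a two-carbon side chain. In that chain, C4 is a stereocentre with its configuration specified in the drawing, and C7 is a methylene carbon. The reacting atoms F9, C4, C7 and Si5 are connected in that sequence, and the reactant has no bond between its two ends, F9 and Si5. The right-hand side consists of two separate neutral molecules: fluorosilane, `[F:9][SiH3:5]`, and vinylpyridine, `[CH2:7]=[CH:4]c1ccccn1`. Si5-F9 is the new bond, and it joins the two ends of the four-atom sequence. Si5-C7 breaks, which detaches silicon from the side chain, and C4-F9 breaks in the same step, which removes fluorine from the carbon bound to the ring. C7-C4 rises to a double bond. C4 and C7 are now the two carbons of the vinyl group, with C7 as its methylene end and C4 attached to the pyridine ring. The product side has no stereocentre. The two reaction energies told here are taken between the separate, relaxed molecules of the two sides, as the product side's energy less the reactant side's; the level is B3LYP-D3(BJ)/def2-SVP in the gas phase, for geometries and harmonic frequencies too; throughout this class one molecule becomes two; each species counts as an ideal gas at 1 atm, 298.15 K. The correction of this step is -13.5 kcal/mol: its reaction energy is -7.3 kcal/mol in electronic energy and -20.8 kcal/mol in free energy. The entropy term alone comes to -11.7 kcal/mol: two molecules move and turn freely where one did, and what was vibration is now free motion; beside the entropy term stands -1.8 kcal/mol of zero-point energy and thermal enthalpy. Across all classes, over 8,144 computed steps in which one molecule becomes two (none larger than 24 non-hydrogen atoms), the corrections have their median at -15.1 kcal/mol; -17.1 kcal/mol to -13.3 kcal/mol holds four in five; so a step of no known class is estimated by its electronic reaction energy less 15.1 kcal/mol, with 2.0 kcal/mol as the margin. That margin comes from the steps counted, most of which lose a small molecule, and does not hold for every class: many steps that split a molecule take off about 18 kcal/mol. Set apart as this class, 158 counted steps show a median correction of -13.3 kcal/mol, with -14.4 kcal/mol to -12.7 kcal/mol for four in five; this step lies inside that range. With the class known, take 13.3 kcal/mol off a further step's electronic reaction energy to get the one in free energy, with a margin of 1.1 kcal/mol, as far as that range reaches from the median; the margins told here describe the correction's spread, not the reaction energy's accuracy. On this step, by the count of molecules alone, -7.3 kcal/mol less 15.1 kcal/mol gives -22.4 kcal/mol, 1.6 kcal/mol from the computed -20.8 kcal/mol: inside the count's margin of 2.0 kcal/mol. Worked with the class's median, -7.3 kcal/mol less 13.3 kcal/mol comes to -20.6 kcal/mol, 0.2 kcal/mol from the computed -20.8 kcal/mol, inside the class's margin of 1.1 kcal/mol; the nearer estimate is the class's.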